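A: Start from the drawn reactant, `[H]/N=C\[C:3](O)=[C:8](/[NH2:1])[CH:2]=C`. C8 carries the amino nitrogen N1 and the vinyl carbon C2. C3, joined to C8 by a double bond, carries a hydroxyl group and the carbon of an imine.

B: And the product, `[H]/N=C\C(O)([C-]=[NH2+])C=C`?

A: There the vinyl group sits on C3. C8 keeps N1 alone as substituent and is drawn with a negative formal charge, while N1 is drawn with a positive one.

B: Then the vinyl group shifts from one carbon to its neighbour. Name the bonds.

A: C3-C2 forms. C8-C2 breaks. C3-C8 drops to a single bond. C8-N1 rises to a double bond. With labels the whole step is `[H]/N=C\[C:3](O)=[C:8](\[CH:2]=C)[NH2:1]>>[H]/N=C\[C:3](O)([CH:2]=C)[C-:8]=[NH2+:1]`.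

B: What do the reacting atoms look like at the saddle point?

A: C2, C3 and C8 form a three-membered ring there, and the changing bond to N1 lies outside that ring.

B: The product is drawn with separated charges and a carbon with two neighbours. How high is the barrier, and how much of the number belongs to the method chosen?

A: A convention comes before any energy: unless something else is named, an energy here is an electronic energy at B3LYP-D3(BJ)/def2-SVP in the gas phase, and a barrier is counted from the minimum at the reactant end of the path. The saddle point and both minima were optimised there, and the other levels are single points on those structures.

B: The geometry's own level, then.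

A: For the vinyl shift the calculation finds a barrier of 69.9 kcal/mol in electronic energy above the minimum at the reactant end of the path at B3LYP-D3(BJ)/def2-SVP in the gas phase. The two ends of the path are separated by a reaction energy in electronic energy between the minima at the two ends of the path at B3LYP-D3(BJ)/def2-SVP in the gas phase that comes to 40.7 kcal/mol.

B: What does the same method give once the dispersion term is left out?

A: That single point yields a barrier of 69.6 kcal/mol in electronic energy above the minimum at the reactant end of the path at B3LYP/def2-SVP//B3LYP-D3(BJ)/def2-SVP in the gas phase. Against the geometry's own level, going from B3LYP-D3(BJ)/def2-SVP to B3LYP/def2-SVP//B3LYP-D3(BJ)/def2-SVP, in electronic energy in the gas phase, moves the barrier, counted from the minimum at the reactant end of the path, by 0.3 kcal/mol, which counts as about the same. Its companion number is a reaction energy in electronic energy between the minima at the two ends of the path at B3LYP/def2-SVP//B3LYP-D3(BJ)/def2-SVP in the gas phase that comes to 41.1 kcal/mol.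

B: Next the two levels with the other basis set. Which comes out where?

A: One of them returns a barrier of 67.8 kcal/mol in electronic energy above the minimum at the reactant end of the path at M06-2X/def2-TZVP//B3LYP-D3(BJ)/def2-SVP in the gas phase. As a shift, going from B3LYP-D3(BJ)/def2-SVP to M06-2X/def2-TZVP//B3LYP-D3(BJ)/def2-SVP, in electronic energy in the gas phase, lowers the barrier, counted from the minimum at the reactant end of the path, by 2.1 kcal/mol. Between the minima it has a reaction energy in electronic energy between the minima at the two ends of the path at M06-2X/def2-TZVP//B3LYP-D3(BJ)/def2-SVP in the gas phase that comes to 37.3 kcal/mol.

B: And the remaining level?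

A: Its value for the ends of the path is a reaction energy in electronic energy between the minima at the two ends of the path at ωB97M-V/def2-TZVP//B3LYP-D3(BJ)/def2-SVP in the gas phase that comes to 34.2 kcal/mol. For the saddle point it has a barrier of 67.5 kcal/mol in electronic energy above the minimum at the reactant end of the path at ωB97M-V/def2-TZVP//B3LYP-D3(BJ)/def2-SVP in the gas phase.

B: And the shift against the level of the geometry?

A: Here going from B3LYP-D3(BJ)/def2-SVP to ωB97M-V/def2-TZVP//B3LYP-D3(BJ)/def2-SVP, in electronic energy in the gas phase, lowers the barrier, counted from the minimum at the reactant end of the path, by 2.4 kcal/mol.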